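On seeing the reaction `C1(CC1)n1c(n(c(=O)c2c1c(c(c(F)c2)N1CC[C@H](C2([NH2+:1][C@:7](Oc3ccccc3)(OC(C)(C)C)[O-:2])CC2)C1)C)N)=O.c1cc[c:8](=[O:9])[nH:5]c1>>c1cccc(O[C@:7]([OH:2])(OC(C)(C)C)[NH:1]C2([C@H]3CCN(c4c(F)cc5c(=O)n(N)c(n(C6CC6)c5c4C)=O)C3)CC2)c1.[c:8]1([OH:9])cccc[n:5]1`, the forecaster thought the pyridone should act as a bridge across the substrate.

The drawing shows a proton relay through 2-pyridone which converts a zwitterionic tetrahedral adduct into the neutral one.

The drawing shows what has to change. In the substrate N1 carries a positive charge and O2 a negative one, and both sit on C7. C7 also bears a phenoxy group and a tert-butoxy group, and the drawing leaves these untouched. The pyridone is a ring of six atoms. Its H5 sits on the ring nitrogen N5, and O9 is the carbonyl oxygen on C8. Two bonds form, O2-H5 and H1-O9. Two bonds break, N1-H1 and N5-H5. In the products the substrate has lost its two charges, and the ring carries a hydroxyl group on C8 beside a bare N5.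

The forecaster reasoned that the separated charges on N1 and O2 should be very poorly supported in the gas phase. It reasoned that the reactant should therefore lie high in energy. The forecaster judged that short contacts between the two molecules should draw H5 towards O2 and H1 towards O9. The forecaster concluded that both points should keep the barrier down.

The forecaster argued that O2 should be by far the strongest base present. It thought the N5-H5 bond should be fairly acidic, and it reasoned that H5 should move first. The forecaster expected O9 to be a weak base until the ring had lost H5. It reasoned that the transfer of H1 should then be driven by pyridonate character developing at O9. The forecaster pictured H5 largely on O2 in the transition structure. The forecaster pictured H1 in flight but nearer N1, with N1-H1 stretched.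

Now to the calculation. The scale is gas-phase electronic energy, from the minimum at the start of the path; at the reactant end the molecules form a single complex. Both geometries and energies stem from OrbMol v2, a neural network potential.

For this relay the calculation finds a 5.6 kcal/mol barrier. The blind forecast of 3.0 kcal/mol for the barrier came out 2.6 kcal/mol too low. The balance of the step comes to a reaction energy of -4.5 kcal/mol from one end of the path to the other, where the products lie together as one complex. One conformer and arrangement of the partners was followed, and a lower one may exist.

Next come the four bonds drawn as changing. In the reactant H1 and H5 each sit on nitrogen, with N1-H1 at 1.05 Å at the start of the path and N5-H5 measuring 1.05 Å at the path's start. In the product each of them sits on oxygen, with O2-H5 at 0.99 Å at the product end of the path and H1-O9 measuring 0.99 Å at the end of the path.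

The Wiberg bond orders come from GFN2-xTB. The saddle point carries O2-H5 with a bond order of 0.44 at the saddle point and H1-O9 with a bond order of 0.34 for the two bonds that form. For the two bonds that break it carries N1-H1 with a bond order of 0.53 and N5-H5 with a bond order of 0.43. Two carbon-oxygen bonds beside them come in with C7-O2 with a bond order of 1.13 and O9-C8 with a bond order of 1.33.

Back to lengths at the same point: the computed structure has O2-H5 at 1.20 Å at the saddle point. The guess of 1.12 Å for O2-H5 lay 0.08 Å too short. H1-O9 at the transition state, 1.30 Å, is longer than O2-H5, 1.20 Å. On the ring, the structure has N5-H5 of length 1.29 Å at the transition state. At N1 the computation gives N1-H1 of length 1.21 Å at the saddle. The forecast of 1.22 Å for N1-H1 was 0.01 Å too long. The potential aims to copy ωB97M-V in def2-TZVPD. A shift fitted to DFT on like steps lowered the energy of the saddle point by three tenths of a kcal/mol. Zero-point energy is missing from the electronic energies, while a hydrogen moves in this step.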